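`C/[CH:4]=[C:7](\C(F)(F)F)[O:1][B:8](C)C.[CH2:3]=[O:5]>>C[C@@H:4]([C:7](C(F)(F)F)=[O:1])[CH2:3][O:5][B:8](C)C`

`C/[CH:4]=[C:7](\C)[O:1][B:8](C)C.[CH2:3]=[O:5]>>C[C@H:4]([C:7](C)=[O:1])[CH2:3][O:5][B:8](C)C`

The two reactions shown share their class: either one, taken from left to right as drawn, is an aldol addition of a boron enolate to an aldehyde over a ring of six in which boron passes from the enolate's oxygen to the aldehyde's.

The trifluoromethyl member and the methyl member both have formaldehyde on the left-hand side, with C3 double-bonded to O5. Its partner there is in both cases a boron enolate: C4 is double-bonded to C7, C7 bears O1, and O1 bears B8 with its two methyl groups. The right-hand side of each reaction holds one molecule, a ketone in which C7 is double-bonded to O1, C4 is bonded to both C7 and C3, and a chain runs from C3 through O5 to B8. The right-hand side has two bonds that the left-hand side has not, C4-C3 and B8-O5, and O1-B8 is gone. C7-O1 rises to a double bond, and C4-C7 and O5-C3 each drop to a single bond. The one group that is changed stands on C7: a trifluoromethyl group in the trifluoromethyl member, a methyl group in the methyl member. On the left-hand side it sits on the enolate carbon C7, on the right-hand side on the carbonyl carbon C7. On both sides that carbon is an atom whose own bonds change order, next to C4 and O1, where bonds form or break.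

Either member's reaction energy is a difference between the separate, relaxed molecules of the two sides: right-hand side less left-hand side; the reaction energies compared are electronic ones, for the gas phase; the same structures, those optimised at B3LYP-D3(BJ)/def2-SVP, are used at both levels; reaction energies are ranked with their signs, the more negative being the lower, and not ranked at 1.0 kcal/mol or less apart. At B3LYP/def2-SVP, -28.0 kcal/mol is computed as the reaction energy of the trifluoromethyl member, -31.7 kcal/mol as that of the methyl member, so that the methyl member lies 3.7 kcal/mol lower. The trifluoromethyl member's reaction energy at B3LYP-D3(BJ)/def2-SVP amounts to -31.9 kcal/mol, the methyl member's to -35.9 kcal/mol; the methyl member's reaction energy is the lower of the two, by 4.0 kcal/mol. The methyl member's reaction energy less the trifluoromethyl member's equals the energy of an exchange on paper, in which the methyl member's reaction runs forwards and the trifluoromethyl member's backwards. On going from B3LYP/def2-SVP to B3LYP-D3(BJ)/def2-SVP the reaction energy of the trifluoromethyl member shifts by -3.9 kcal/mol, the one of the methyl member by -4.2 kcal/mol; that takes the difference from -3.7 kcal/mol to -4.0 kcal/mol: a change of 0.3 kcal/mol. In this class, where 43 pairs of 38 reactions are counted, by size, reaction energies shift by 4.1 kcal/mol in the median and differences change by 0.7 kcal/mol; eight in ten differences change by no more than 1.6 kcal/mol; of 34 pairs with a lower member at B3LYP/def2-SVP, that member is still the lower at B3LYP-D3(BJ)/def2-SVP in 29, the other one in none, and the call is too close in 5; this pair is one of the pairs counted for the class. Given a further pair from this class, the difference at B3LYP/def2-SVP is kept as the estimate at B3LYP-D3(BJ)/def2-SVP, with 1.6 kcal/mol either way covering eight cases out of ten; the lower member stays the lower in 29 of 34 pairs that can be ranked; for a single reaction energy the median shift is 4.1 kcal/mol: at least twice a difference's 0.7 kcal/mol; what is measured is the change of level, not the error of either level. In this pair the difference changes by 0.3 kcal/mol, within the rule's 1.6 kcal/mol; at B3LYP/def2-SVP as at B3LYP-D3(BJ)/def2-SVP, the lower reaction energy belongs to the methyl member.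

How often such an estimate holds was counted on some computed cases of the class; for further cases it may hold less often.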